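Which bonds have to be made and broken in `C[CH2:2][C:6](=O)[CH:5]=[N+:1]=[N-:8]>>C[CH2:2][CH:5]=[C:6]=O.[N:1]#[N:8]`? The step drawn here, read from left to right, is a Wolff rearrangement. C2-C5 forms, and C2-C6 and C5-N1 break.

What is the molecule on the left? It is `C[CH2:2][C:6](=O)[CH:5]=[N+:1]=[N-:8]`, a diazo ketone with a chain of four carbons. C6 is the carbonyl carbon, bonded to C2 and C5. C2 is a methylene carbon that bears the methyl group. C5 bears one hydrogen and the diazo group, in which N1 carries the formal positive charge and N8 the formal negative charge.

What stands on the right? There are two neutral molecules: the ketene `CCC=C=O` and dinitrogen, `N#N`.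

What has changed at the reacting atoms? C2 passes from C6 to C5, and C5 carries the ethyl group where it held N1. C6-C5 rises to a double bond, and C6 has C5 and the oxygen as its two neighbours. N1-N8, drawn double in the diazo group, is a triple bond in dinitrogen.

All energies are electronic energies in the gas phase; reaction energies are differences between the separate, relaxed molecules of the two sides; the geometries come from B3LYP-D3(BJ)/def2-SVP and stay the same at both levels. From B3LYP-D3(BJ)/def2-SVP to ωB97M-V/def2-TZVP this step's reaction energy goes from -21.1 kcal/mol to -32.2 kcal/mol, a shift of -11.1 kcal/mol. For this class (110 counted steps), the same change of level shifts the reaction energy by -11.2 kcal/mol in the median, by -12.1 kcal/mol to -10.9 kcal/mol in eight of ten; this step, one of those counted, lies inside that span. As to a further step of the class, the estimate of the reaction energy at ωB97M-V/def2-TZVP is the value at B3LYP-D3(BJ)/def2-SVP less 11.2 kcal/mol, allowing 0.9 kcal/mol, that span's farthest reach from its median; that margin is on the change of level alone. For this step the rule yields -21.1 kcal/mol less 11.2 kcal/mol, that is -32.3 kcal/mol, against -32.2 kcal/mol at ωB97M-V/def2-TZVP; the two values lie 0.1 kcal/mol apart, inside the margin.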